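Forecast versus calculation, one step. On seeing the structures, the forecaster thought at once of a four-centre exchange. It reasoned that squeezing all the changes into one event through so small a ring should cost a lot when nothing catalyses it.

What the drawings show, before going on. The reaction is `[H]/N=[CH:4]/[O:5]N.N=[C:1]=[O:8]>>[H]/N=[C:1](/[O:8]/[CH:4]=N/[H])[O:5]N`. O5-C1 forms and C4-O8 forms, while C4-O5 breaks. O5 carries an amino group, and C4 carries an imine nitrogen. C1 sits between a nitrogen and an oxygen in a cumulated chain. Partner A is `N=[C:1]=[O:8]`, which bears C1 and O8, and partner B is `[H]/N=[CH:4]/[O:5]N`, which bears C4 and O5.

Back to the forecast. The forecaster argued that the polarity of the two molecules should ease the climb somewhat. It reasoned that C1 would be a strong electrophile, so that O5 could start its attack while still tied to C4. The forecaster judged that the nitrogen on O5 should make it a mediocre nucleophile but a fair leaving group. It thought that the imine nitrogen would steady positive charge growing on C4, so that C4 could tolerate a loosened link to O5 while O8 was still some way off. From this the forecaster expected C4-O5 to be stretched beyond a normal single bond and C4-O8 to be longer still. Weighing everything, the forecaster expected the geometry to lie about midway between the two ends and guessed a central transition state. For the barrier, the forecaster thought that the small ring and the weak nucleophile should push the value up, and it reasoned that the electrophilic cumulene and the nitrogen on C4 would take some of that back.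

Now the calculation, geometry to begin with. At the saddle point the reacting atoms form a ring of four atoms, and the path has a single stage. The optimised structure has C4-O5 at 1.35 Å at the reactant end of the path and C4-O5 at 1.73 Å at the transition state. On that stretch: the forecast of 1.85 Å for C4-O5 came out 0.12 Å too long, which counts as a hit. The closing contact on the same carbon comes out as C4-O8 at 1.80 Å, on its way to C4-O8 at 1.36 Å at the product end of the path. The blind forecast of 1.95 Å for C4-O8 at the transition state came out 0.15 Å too long, which counts as a hit. The remaining new bond shows O5-C1 at 1.57 Å.

How far have the bonds come? A note on definitions for later: the bond orders are of Wiberg's kind, in the IAO basis and the charges are IAO charges, at B3LYP-D3(BJ)/def2-SVP. Bond by bond, O5-C1 has covered 63% of the way to its product bond order at the transition state, C4-O8 has covered 42% of the way to its product bond order and C4-O5 has covered 54% of the way to its product bond order. Computed over the set, on average the three forming and breaking bonds stand at 53% of their change in bond order, with a synchronicity of 0.90 at the transition state. As for where the saddle point lies, the blind forecast that the transition state would be central holds: the saddle point is central.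

Last, the energy. Convention to remember: unless something else is named, an energy here is an electronic energy at ωB97M-V/def2-TZVP on geometries from B3LYP-D3(BJ)/def2-SVP in the gas phase, and a barrier is counted from the separated molecules. Splitting the climb into parts, the electronic distortion energy of partner B at B3LYP-D3(BJ)/def2-SVP in the gas phase, 44.8 kcal/mol, is larger than that of partner A, 27.8 kcal/mol. Against that stands an electronic interaction energy of -21.0 kcal/mol between the two distorted partners at the transition state at B3LYP-D3(BJ)/def2-SVP in the gas phase. At the level of the geometry the calculation gives a barrier of 51.7 kcal/mol in electronic energy above the separated molecules at B3LYP-D3(BJ)/def2-SVP in the gas phase. The refined single point yields a barrier of 54.3 kcal/mol in electronic energy above the separated molecules at ωB97M-V/def2-TZVP//B3LYP-D3(BJ)/def2-SVP in the gas phase. For the height of the climb, the blind forecast of 42.0 kcal/mol for the barrier in electronic energy above the separated molecules at ωB97M-V/def2-TZVP//B3LYP-D3(BJ)/def2-SVP in the gas phase came out 12.3 kcal/mol too low.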